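Which groups sit on the reacting atoms of `Fc1ccc([N:9]=[N+:3]=[N-:6])cc1.C1[CH:1]=[CH:8]1>>Fc1ccc([N:9]2[N:3]=[N:6][C@@H:8]3C[C@H:1]23)cc1`? N9 carries a benzene ring, and a fluorine stands on the ring carbon opposite the one bonded to N9. N3 stands between N9 and N6 and bears a formal plus charge. N6 ends the chain, carries no group at all and bears a formal minus charge. In the other partner, C1 and C8 each carry one hydrogen, and both are bonded to one methylene carbon. Their double bond therefore lies inside a three-membered ring.

Which new bonds does the product demand? In `Fc1ccc([N:9]2[N:3]=[N:6][C@@H:8]3C[C@@H:1]32)cc1` N9 is bonded to C1 and N6 is bonded to C8, so two bonds form, and they join the two ends of the nitrogen chain to the two alkene carbons. C1 and C8 are equivalent as drawn, so the opposite pairing leads to the same connectivity.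

What happens to the bonds already there? C1-C8 drops to a single bond, and N9-N3 drops to a single bond. N3 stands in the product with a double bond to N6, and the product bears no formal charges.

What ring results? In the product N9, N3, N6, C8 and C1 make up a five-membered ring, which shares one edge with the three-membered carbon ring. The methylene carbon keeps its bonds to C1 and C8, and N9 keeps its benzene ring with the fluorine. The reacting atoms form a ring of five atoms at the saddle point, three from the azide and two from the alkene.

How high is the barrier to reach that saddle point, and what becomes of the number elsewhere?

Each number in a solvent rests on single points at the gas-phase geometries, in electronic energy at B3LYP-D3(BJ)/def2-SVP, and is set against the gas phase; the barrier is counted from the complex of the two partners; up to 0.5 kcal/mol counts as about the same. The calculation finds a barrier of 13.9 kcal/mol in the gas phase for this step. In the conductor-like model acetonitrile raises the barrier by 0.3 kcal/mol and toluene raises it by 0.2 kcal/mol: both count as about the same as in the gas phase. In SMD acetonitrile lowers the barrier by 0.5 kcal/mol and toluene lowers it by 0.8 kcal/mol: the first counts as about the same as in the gas phase. The two continuum models part most for toluene: SMD gives a barrier 1.0 kcal/mol lower than the conductor-like model.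

Where does the charge stand along the path?

By charge is meant the IAO charge. The labelled atoms are the three azide nitrogens N9, N3 and N6 and the two alkene carbons C1 and C8, and at them N9-C1 and N6-C8 form while N9-N3 and C1-C8 each drop to a single bond. At the transition state the labelled atoms bear 0.21 e less charge, signs aside, than at the reactant end of the path. Take 100 steps computed alike whose labelled atoms bear over 0.10 e less charge, signs aside, at the transition state: acetonitrile in the conductor-like model lowers the barrier in 31 of them, leaves it about the same in 35 and raises it in 34; this step is among the 35 with about the same barrier; in SMD acetonitrile leaves this step's barrier about the same.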